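`CCC(C)(C)[C:2]#[CH:3].C[BH:9]C>>CCC(C)(C)[C:2](=[CH2:3])[B:9](C)C`

`CC(C)(C1CC1)[C:2]#[CH:3].C[BH:9]C>>CC(C)(C1CC1)[C:2](=[CH2:3])[B:9](C)C`

The pair shown is made of two reactions of a single class: from left to right as drawn, a hydroboration of an alkyne by a free monomeric borane, boron and hydrogen adding to one side over four centres each time.

Both reactions share the same borane and the same alkyne end on the left-hand side: a boron atom, B9, bearing two methyl groups and the hydrogen H9, beside a terminal alkyne whose triple bond joins C2 to C3. C3 carries one hydrogen, and C2 carries a quaternary carbon with two methyl groups. In each reaction the right-hand side is a single molecule, an alkene with a terminal methylene carbon at C3 and the boron atom with its two methyl groups on C2. This right-hand side has two bonds that the left-hand side lacks, C2-B9 and C3-H9, and B9-H9 is lost. C2-C3 is a triple bond on the left-hand side and a double bond on the right-hand side. The one group that is changed is the remaining substituent on the quaternary carbon: a two-carbon chain in the ethyl member, a three-membered ring joined through one ring carbon in the cyclopropyl member. On each side this group stands further off from the atoms whose bonds change, with the quaternary carbon between it and C2.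

Right-hand side less left-hand side, taken between the separate, relaxed molecules of the two sides: that is either member's reaction energy; lower means more negative or less positive, and a lower member is named only where the two differ by more than 1.0 kcal/mol; the four reaction energies are electronic energies, computed at B3LYP-D3(BJ)/def2-SVP; the four numbers rest on the structures optimised in the gas phase. Taken in the gas phase, the reaction energy is -47.7 kcal/mol in the ethyl member's case and -46.5 kcal/mol in the cyclopropyl member's: the ethyl member is lower in reaction energy by 1.2 kcal/mol. The ethyl member has a reaction energy of -46.5 kcal/mol in a conductor-like polarizable continuum model of toluene, the cyclopropyl member one of -45.4 kcal/mol; the difference comes to 1.1 kcal/mol, and the lower value belongs to the ethyl member. The cyclopropyl member's reaction energy less the ethyl member's equals the energy of an exchange on paper, in which the cyclopropyl member's reaction runs forwards and the ethyl member's backwards. Between the gas phase and the conductor-like model of toluene the shifts in reaction energy are +1.2 kcal/mol for the ethyl member, +1.1 kcal/mol for the cyclopropyl member; with its sign, the difference is +1.2 kcal/mol before and +1.1 kcal/mol after the change, 0.1 kcal/mol apart. For 75 pairs from 50 reactions of the class, 0.2 kcal/mol is the median size of a difference's change, 1.1 kcal/mol that of a reaction energy's shift; in eight pairs out of ten the change is 0.2 kcal/mol or less; a lower member can be named in the gas phase in 50 pairs: in the conductor-like model of toluene the same member is lower in 49, the other in none, and the call is too close in 1; this pair is part of that count. Given a further pair from this class, take the difference as it stands in the gas phase and use that value in the conductor-like model of toluene: eight pairs out of ten stay within 0.2 kcal/mol; the ranking is kept in 49 of 50 ranked pairs; for a single reaction energy the median shift is 1.1 kcal/mol, two times the difference's 0.2 kcal/mol or more; the counts compare one setting with the other and give no verdict on the continuum model. In this pair the difference changes by 0.1 kcal/mol, within the rule's 0.2 kcal/mol; in the gas phase as in the conductor-like model of toluene, the lower reaction energy belongs to the ethyl member.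

How often such an estimate holds was counted on some computed cases of the class; for further cases it may hold less often.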